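Begin with the groups that sit next to the metal, and keep the whole step in view as you read them. `[RhH:3]<-1(<-[C-]#[O+])(<-[P](C)(C)C)(<-[C-:5]#[O+])<-[CH:2](CNC(=S)NNC(Cc2nc3c([nH]c2=O)cccc3)=O)=[CH2:4]1>>[Rh:3]([C@@H:2](CNC(=S)NNC(=O)Cc1c(=O)[nH]c2ccccc2n1)[CH3:4])(<-[C-:5]#[O+])(<-[P](C)(C)C)<-[C-]#[O+]` What does the metal hold at the start? At the start Rh3 carries trimethylphosphine and two carbon monoxide ligands. Beside these ligands you find the hydride H3 and the alkene C2-C4, held side-on through both of its carbons. C4 is the bare methylene end of that alkene. C2 carries the chain, which runs from a methylene group through a thiourea and a hydrazide to a quinoxalinone, a benzene ring fused to a nitrogen-bearing ring with a carbonyl. What kind of step is this? The step is a hydride shift from rhodium to the end carbon of a bound alkene. Which bonds does it touch? As drawn, C4-H3 forms, and Rh3-H3 and Rh3-C4 break. All of that happens at the metal end, and the thiourea and the fused rings come through unchanged. A neural network potential named OrbMol v2 yielded both geometries and energies. The drawing still leaves questions open. How does the alkene lie at the start? At the start the alkene lies across the line from Rh3 to H3, so its turn is part of the climb. What of other arrangements around Rh3? Forms with the ligands rearranged were not computed.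

Now let the atoms tell the shape. Start with the bond that is giving way. Rh3-H3 moves from 1.57 Å before the step to 1.63 Å at the saddle point. How far has the hydrogen travelled toward C4? C4-H3 is 1.61 Å at the saddle point and 1.09 Å after the step. And the metal's hold on the alkene carbons? Rh3-C4 is 2.26 Å at the saddle, and Rh3-C2 is 2.15 Å in the transition state. What about the alkene itself? At the transition state C2-C4 is 1.42 Å; it is 1.40 Å before the step and 1.53 Å after the step. Look next at the angles around the moving hydrogen. At the transition state the angle Rh3-H3-C4 comes to 88°, and the angle C2-Rh3-H3 is 78° at the saddle. Where does the carbonyl carbon C5 sit? Rh3-C5 is 1.93 Å before the step and 1.96 Å at the transition state. After the step, C4 is a methyl group, and C2 sits on Rh3 as the carbon of an alkyl.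

Now for the energies. OrbMol v2 aims to copy ωB97M-V/def2-TZVPD; a small network trained at this level on like steps corrected its electronic energies. The electronic energies include no zero-point energy, while a hydrogen moves in this step. Barriers count from the starting minimum, as gas-phase electronic energy. The step costs a 16.2 kcal/mol barrier. The barrier rests on one initial conformer. Counted from the start, the final form is 6.4 kcal/mol lower.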